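What do people mean by "the barrier" of this nitrogen loss, when one saddle point can be quoted as several numbers?

Let us begin with the bonds. In `c1ccc(O[C:8]2=[CH:2][CH2:3][N:1]=[N:5][CH2:4]2)cc1` the bonds C4-N5 and C3-N1 break, and these are the two links that tie the nitrogen pair into the ring. C8-C2 drops to a single bond. C4-C8 rises to a double bond, and C2-C3 rises to a double bond. N1-N5 starts as a double bond and ends as the triple bond of `N#N`. The four carbons C4, C8, C2 and C3 make up the diene `[CH2:3]=[CH:2][C:8](=[CH2:4])Oc1ccccc1`, and the phenoxy group stays on C8.

As drawn, from left to right, this step is a retro-Diels-Alder loss of dinitrogen from a 3,6-dihydropyridazine to a diene.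

So much can be read from the drawing. The drawing leaves the energy open. How high is the saddle point between these structures? Does the answer stay the same when another method evaluates the energy of the same structures? And what happens to it once a solvent surrounds the molecule?

A height needs a convention before it means anything, and this is the one used here: barriers are counted from the reactant at its lowest located minimum; unless something else is named they are given in electronic energy, in the gas phase, at ωB97M-V/def2-TZVP//B3LYP-D3(BJ)/def2-SVP. For this step, the calculation arrives at a barrier of 13.5 kcal/mol in electronic energy above the reactant at its lowest located minimum at ωB97M-V/def2-TZVP//B3LYP-D3(BJ)/def2-SVP in the gas phase. That is one correct quote for the saddle point, and others stand beside it.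

Now exchange the method that evaluates the energy. Keeping the structures of the saddle point and of the minima on both sides as B3LYP-D3(BJ)/def2-SVP gave them, the barrier in electronic energy above the reactant at its lowest located minimum in the gas phase is 10.2 kcal/mol at B3LYP-D3(BJ)/def2-SVP, 12.4 kcal/mol at M06-2X/6-311+G(d,p), 14.3 kcal/mol at PBE0-D3(BJ)/def2-SVP, 16.1 kcal/mol at ωB97X-D/def2-SVP and 13.5 kcal/mol at ωB97M-V/def2-TZVP.

Each of those values can also be quoted as a shift against the level that supplied the geometries. For one of the alternatives, going from B3LYP-D3(BJ)/def2-SVP to M06-2X/6-311+G(d,p)//B3LYP-D3(BJ)/def2-SVP, in electronic energy in the gas phase, raises the barrier, counted from the reactant at its lowest located minimum, by 2.2 kcal/mol. The next alternative has a shift of its own: going from B3LYP-D3(BJ)/def2-SVP to PBE0-D3(BJ)/def2-SVP//B3LYP-D3(BJ)/def2-SVP, in electronic energy in the gas phase, raises the barrier, counted from the reactant at its lowest located minimum, by 4.1 kcal/mol. The third shift in the series has the same form: going from B3LYP-D3(BJ)/def2-SVP to ωB97X-D/def2-SVP//B3LYP-D3(BJ)/def2-SVP, in electronic energy in the gas phase, raises the barrier, counted from the reactant at its lowest located minimum, by 6.0 kcal/mol.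

Last come the surroundings of the molecule, with two solvents, each in two continuum models. Take one solvent in its two models: going from the gas phase to a conductor-like polarizable continuum model of acetonitrile at B3LYP-D3(BJ)/def2-SVP, in electronic energy, raises the barrier, counted from the reactant at its lowest located minimum, by 1.6 kcal/mol. With its second model, going from the gas phase to the SMD (solvation model based on density) continuum model of acetonitrile at B3LYP-D3(BJ)/def2-SVP, in electronic energy, raises the barrier, counted from the reactant at its lowest located minimum, by 2.3 kcal/mol. For the other solvent, the calculation finds that going from the gas phase to a conductor-like polarizable continuum model of toluene at B3LYP-D3(BJ)/def2-SVP, in electronic energy, moves the barrier, counted from the reactant at its lowest located minimum, by 0.9 kcal/mol, which counts as about the same. In its second model, going from the gas phase to the SMD (solvation model based on density) continuum model of toluene at B3LYP-D3(BJ)/def2-SVP, in electronic energy, raises the barrier, counted from the reactant at its lowest located minimum, by 1.5 kcal/mol.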